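Start with the two partners as drawn: `Cc1ccc([C:1]#[N+:3][N-:5]C)cc1.N#CC[N:8]=[CH2:6]>>Cc1ccc([C:1]2=[N:3][N:5](C)[CH2:6][N:8]2CC#N)cc1`. C1 bears a benzene ring with a methyl group para to it. N3 stands between C1 and N5 and holds the formal positive charge, while N5 bears a methyl group and the formal negative charge. In the other partner, C6 is a methylene end, double-bonded to N8, and N8 bears a cyanomethyl group.

The step drawn here, read from left to right, is a 1,3-dipolar cycloaddition of a nitrile imine to an imine.

Two bonds form, C1-N8 and N5-C6, while C1-N3 drops from a triple to a double bond and N8-C6 drops to a single bond. The product ring holds five atoms: C1, N3, N5, C6 and N8.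

How high is the saddle point on the way to that ring? Energies need a convention first: energies are given in electronic energy at ωB97M-V/def2-TZVP//B3LYP-D3(BJ)/def2-SVP in the gas phase and a barrier is counted from the complex of the two partners, unless something else is named. In these terms the climb to the saddle point comes to a 9.4 kcal/mol barrier above the complex of the two partners, in electronic energy at ωB97M-V/def2-TZVP//B3LYP-D3(BJ)/def2-SVP in the gas phase.

What becomes of that number when the bare electronic energy gives way to other kinds of energy? With vibration counted at the zero point, the climb is a 9.6 kcal/mol barrier above the complex of the two partners, in electronic energy with zero-point energy at ωB97M-V/def2-TZVP//B3LYP-D3(BJ)/def2-SVP in the gas phase. At B3LYP-D3(BJ)/def2-SVP in the gas phase, electronic energy with zero-point energy in place of electronic energy moves the barrier, counted from the complex of the two partners, by 0.2 kcal/mol: the two values count as about the same.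

What does enthalpy make of it? The enthalpy of activation is the heat taken up at constant pressure in going from the starting minimum to the saddle point. The calculation places the saddle point at an 8.6 kcal/mol barrier above the complex of the two partners, in enthalpy at ωB97M-V/def2-TZVP//B3LYP-D3(BJ)/def2-SVP in the gas phase. At B3LYP-D3(BJ)/def2-SVP in the gas phase, enthalpy in place of electronic energy moves the barrier, counted from the complex of the two partners, by 0.8 kcal/mol: the two values count as about the same.

And free energy? In its harmonic form it places the saddle point at a 10.9 kcal/mol barrier above the complex of the two partners, in free energy (harmonic, 1 atm) at ωB97M-V/def2-TZVP//B3LYP-D3(BJ)/def2-SVP in the gas phase. At B3LYP-D3(BJ)/def2-SVP in the gas phase, free energy (harmonic, 1 atm) in place of electronic energy raises the barrier, counted from the complex of the two partners, by 1.5 kcal/mol. A separate treatment of the low modes leads to a 10.6 kcal/mol barrier above the complex of the two partners, in free energy (low modes after Grimme, 1 atm) at ωB97M-V/def2-TZVP//B3LYP-D3(BJ)/def2-SVP in the gas phase. At B3LYP-D3(BJ)/def2-SVP in the gas phase, free energy (low modes after Grimme, 1 atm) in place of electronic energy raises the barrier, counted from the complex of the two partners, by 1.2 kcal/mol.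

Does the standard state move it? The harmonic free energy for the second standard state is a 10.9 kcal/mol barrier above the complex of the two partners, in free energy (harmonic, 1 M) at ωB97M-V/def2-TZVP//B3LYP-D3(BJ)/def2-SVP in the gas phase. With the low-mode treatment, the climb is a 10.6 kcal/mol barrier above the complex of the two partners, in free energy (low modes after Grimme, 1 M) at ωB97M-V/def2-TZVP//B3LYP-D3(BJ)/def2-SVP in the gas phase.

What do other levels say when the geometries stay fixed? Side by side, the barrier in electronic energy above the complex of the two partners in the gas phase, always with the saddle point and the minima on both sides as optimised at B3LYP-D3(BJ)/def2-SVP, comes to 8.6 kcal/mol at B3LYP-D3(BJ)/def2-SVP, 9.1 kcal/mol at B3LYP-D3(BJ)/def2-TZVP, 10.4 kcal/mol at ωB97X-D/def2-SVP and 9.4 kcal/mol at ωB97M-V/def2-TZVP. Set against the geometry's own level, going from B3LYP-D3(BJ)/def2-SVP to B3LYP-D3(BJ)/def2-TZVP//B3LYP-D3(BJ)/def2-SVP, in electronic energy in the gas phase, moves the barrier, counted from the complex of the two partners, by 0.5 kcal/mol: the two values count as about the same. For the remaining comparison on the same basis as the geometry, going from B3LYP-D3(BJ)/def2-SVP to ωB97X-D/def2-SVP//B3LYP-D3(BJ)/def2-SVP, in electronic energy in the gas phase, raises the barrier, counted from the complex of the two partners, by 1.8 kcal/mol.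

What does a surrounding continuum do to the climb? To begin with, going from the gas phase to a conductor-like polarizable continuum model of toluene at B3LYP-D3(BJ)/def2-SVP, in electronic energy, moves the barrier, counted from the complex of the two partners, by 0.6 kcal/mol: the two values count as about the same. Next, going from the gas phase to the SMD (solvation model based on density) continuum model of toluene at B3LYP-D3(BJ)/def2-SVP, in electronic energy, moves the barrier, counted from the complex of the two partners, by 0.3 kcal/mol: the two values count as about the same. Finally, going from the gas phase to the SMD (solvation model based on density) continuum model of acetonitrile at B3LYP-D3(BJ)/def2-SVP, in electronic energy, moves the barrier, counted from the complex of the two partners, by 0.9 kcal/mol: the two values count as about the same.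

Where does the step lead, once the ring has closed?

The path has a -59.3 kcal/mol reaction energy between the minima at the two ends of the path, in electronic energy at ωB97M-V/def2-TZVP//B3LYP-D3(BJ)/def2-SVP in the gas phase.

The same path shows a -51.9 kcal/mol reaction energy between the minima at the two ends of the path, in electronic energy at B3LYP-D3(BJ)/def2-SVP in the gas phase.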